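Two molecules meet in `C[CH-:3]/[NH+:6]=[N:8]/N.C=[CH:9]N>>C=[C:9](N)[N:8](N)[NH:6][CH2:3]C`. One is a chain of an ethylidene carbon bearing a formal negative charge, a protonated nitrogen with a formal positive charge, a second nitrogen and a terminal amino group; the other is an alkene that carries an amino group on one carbon. As drawn, C3-H9 forms, N8-C9 forms and C9-H9 breaks, and a single open-chain product results.

Along the computed path for these two molecules, the reactant end of the path is one complex in which the two partners lie side by side.

Reactant end of the path, transition state, product end: in that order, the Wiberg orders (IAO basis, at B3LYP-D3(BJ)/def2-SVP) of the bonds that change: C3-H9 0.00, 0.37, 0.94; N8-C9 0.00, 0.44, 1.06; C9-H9 0.94, 0.56, 0.00; C3-N6 1.50, 1.19, 1.01; N8-N6 1.30, 1.16, 0.98.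

A synchronicity of 1 would mean that the bonds that form or break (C3-H9, N8-C9 and C9-H9) have all gone through the same share of their change in bond order at the transition state; it is 0.99, and the bonds that only change their order are not counted in it.

Atom by atom, the IAO charge, at B3LYP-D3(BJ)/def2-SVP, in e at the reactant end of the path, the transition state, the product end: C3 -0.12, -0.12, -0.11; H9 0.13, 0.10, 0.08; C9 -0.02, 0.06, 0.20; N8 -0.33, -0.14, -0.06; N6 0.01, -0.16, -0.33.

N6 is the nitrogen drawn with the formal positive charge and one hydrogen, placed between the carbanion carbon and the second nitrogen of the chain; in the calculation, the largest shift toward negative charge among the named atoms on the way to the transition state is N6's: 0.17 e.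

N8 is the nitrogen drawn with a double bond to that protonated neighbour and a single bond to the terminal amino group, and it is the atom that joins the alkene carbon; here the largest shift toward positive charge among the named atoms on the way to the transition state is N8's: 0.19 e.

By the transition state about half of the shift in charge on the named atoms has taken place.

Added up over the changing bonds that end at one atom, the Wiberg orders at the reactant end of the path, at the transition state and at the product end come to: N6 (C3-N6 and N8-N6): 2.80, 2.35, 1.99, at the transition state neither lowest nor highest by as much as 0.10; N8 (N8-C9 and N8-N6): 1.30, 1.60, 2.04, at the transition state neither lowest nor highest by as much as 0.10.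

For the transfer of H9 and the closing of N8-C9 in the same step, through a ring of five reacting atoms, the calculation gives a barrier of 40.9 kcal/mol in electronic energy above the separated molecules at ωB97M-V/def2-TZVP//B3LYP-D3(BJ)/def2-SVP in the gas phase.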